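The question is which bonds change in the reaction `CO/[CH:9]=[CH:1]/C#N.FC(F)(F)[C:2](=[O:10])[O:4][OH:3]>>CO[C@H:9]1[C@H:1](C#N)[O:3]1.FC(F)(F)[C:2]([OH:10])=[O:4]` and how high the barrier of this step stands. C9 carries the methoxy group and one hydrogen, C1 carries the cyano group and one hydrogen, and a double bond joins C9 to C1 in `CO/[CH:9]=[CH:1]/C#N`. The two ends of that double bond therefore bear different groups, with an oxygen attached to C9 and the carbon of the nitrile attached to C1. The partner `[O:10]=[C:2]([O:4][OH:3])C(F)(F)F` is a peroxy acid: C2 bears the trifluoromethyl group, a double bond to O10 and a single bond to O4, O4 is joined to O3, and O3 carries H3.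

In the product `CO[C@@H:9]1[O:3][C@H:1]1C#N`, O3 is bonded to both C9 and C1. That product is an epoxide, with a three-membered ring of two carbons and one oxygen, the methoxy group on one ring carbon and the cyano group on the other. The second product `[O:4]=[C:2]([OH:10])C(F)(F)F` is trifluoroacetic acid, with the former H3 on O10 and a double bond from C2 to O4. So the oxygen O3 passes from the acid to the carbons of the alkene, and O4 remains on C2.

C9-O3, C1-O3 and H3-O10 are the three new bonds. O3-H3 breaks and O3-O4 breaks. C9-C1 drops to a single bond, C2-O10 drops to a single bond, and O4-C2 rises to a double bond. The atoms O3, O4, C2 and O10 form a chain in the peroxy acid, so H3 changes its oxygen inside one molecule. All eight changes belong to this one step, and the barrier asked for is that of its saddle point.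

Energies are electronic, at B3LYP-D3(BJ)/def2-SVP; the barrier is counted from the complex of the two partners; each number in a solvent rests on single points at the gas-phase geometries and is set against the gas phase; 0.5 kcal/mol or less counts as about the same. For this step the calculation finds a barrier of 18.9 kcal/mol in the gas phase. In acetonitrile the conductor-like model lowers the barrier by 4.9 kcal/mol and SMD lowers it by 4.8 kcal/mol. In toluene the conductor-like model lowers the barrier by 2.6 kcal/mol and SMD lowers it by 2.0 kcal/mol. Of the two solvents in the conductor-like model, acetonitrile gives the lower barrier, by 2.3 kcal/mol. Charges are IAO charges. The named atoms are C9 and C1 of the alkene, O3 and O4 of the peroxy group, and C2, O10 and H3 of the acid end; at them C9-O3, C1-O3 and H3-O10 form, O3-H3 and O3-O4 break, C9-C1 drops to a single bond, C2-O10 drops to a single bond, and O4-C2 rises to a double bond. Signs aside, the named atoms bear 0.29 e more charge at the transition state than at the reactant end of the path. Take 100 steps computed alike whose named atoms bear over 0.10 e more charge, signs aside, at the transition state: acetonitrile in the conductor-like model lowers the barrier in 62 of them, leaves it about the same in 21 and raises it in 17; this step is among the 62 with the lower barrier; in SMD acetonitrile lowers this step's barrier.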